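I start with the drawing, the cyanomethyl member as a whole: `CC(C)/[CH:3]=[S+:6]/[O-:4].N#CC[C:8]#[CH:9]>>CC(C)[C@H:3]1[S:6][O:4][CH:9]=[C:8]1CC#N`. One partner is `CC(C)/[CH:3]=[S+:6]/[O-:4]`. C3 carries an isopropyl group and a double bond to S6. S6 carries O4, with a formal plus on sulfur and a formal minus on oxygen. The other partner is `N#CC[C:8]#[CH:9]`. C8 and C9 share a triple bond. C9 carries a hydrogen. C8 carries the cyanomethyl group.

Now the second member. Its alkyne is `C[C:8]#[CH:9]`, with a methyl group on C8. The sulfur partner stays as it was. That is the one change.

I read off what must happen. C3-C8 forms. O4-C9 forms. C3-S6 drops to a single bond, and C8-C9 drops to a double bond. The product, `CC(C)[C@H:3]1[S:6][O:4][CH:9]=[C:8]1CC#N`, has a ring of five atoms: C3, S6, O4, C9 and C8.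

I place the change next. The group sits directly on C8, an atom that gains a bond. O4-C9 forms at the neighbouring carbon, C9. That leaves me with open questions. How high is the barrier in each member? Does the bond at C8 respond to the change? Does the bond at C9? Where does charge sit on the two alkyne carbons? Where does each member end?

I take the energies now. The setting, unless another is named: electronic energy, ωB97M-V/def2-TZVP//B3LYP-D3(BJ)/def2-SVP, the gas phase, with a barrier measured from the separated molecules. For the pair, going from the methyl member to the cyanomethyl member lowers the barrier in electronic energy above the separated molecules at ωB97M-V/def2-TZVP//B3LYP-D3(BJ)/def2-SVP in the gas phase by 3.4 kcal/mol, from 24.5 kcal/mol to 21.1 kcal/mol.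

I go to the transition states. The charges are IAO charges and the bond orders are of Wiberg's kind, in the IAO basis, at B3LYP-D3(BJ)/def2-SVP. I begin with C3-C8, the bond at the carbon that carries the group, and then take O4-C9. How far has each come in the two members? The two members are about the same in the share of its change in bond order that C3-C8 has made, the share of its change in bond order that O4-C9 has made, the charge on C3 and the charge on O4, all at the transition state.

Within each member, which of the two bonds has come further? At the transition state of the methyl member, C3-C8 and O4-C9 are about equally far along, and C3-C8 and O4-C9 are about equally far along at the transition state of the cyanomethyl member.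

I ask next where the saddle points stand on the path. The transition state is early in both members.

I turn to the alkyne carbons, one at a time. C8 carries the group, and here the charge on C8 at the transition state of the cyanomethyl member, -0.11 e, is more negative than that at the transition state of the methyl member, -0.07 e. C9 carries the hydrogen, and here the charge on C9 at the transition state of the cyanomethyl member, -0.10 e, is more positive than that at the transition state of the methyl member, -0.13 e.

I follow both paths to their end, the closed ring. There, the reaction energy in electronic energy between the separate, relaxed molecules of the two sides at ωB97M-V/def2-TZVP//B3LYP-D3(BJ)/def2-SVP in the gas phase for the methyl member, -50.9 kcal/mol, is higher than that for the cyanomethyl member, -55.4 kcal/mol.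

I finish by setting the two barriers side by side once more: the barrier in electronic energy above the separated molecules at B3LYP-D3(BJ)/def2-SVP in the gas phase for the cyanomethyl member, 10.3 kcal/mol, is lower than that for the methyl member, 13.8 kcal/mol.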